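`N#Cc1cccc([C@@H:3]2[CH:8]=[CH:5][CH2:1][S:9]2(=O)=O)c1`

How far along its path does the saddle point of this step lie, and where does that stand among steps of its kind?

The groups at the reacting atoms can be read straight off the drawing. C3 carries one hydrogen and a benzene ring, and on that ring a cyano group stands meta to C3. C3 is also drawn as a stereocentre. C1 is a methylene carbon: it carries two hydrogens and no other group. C8 and C5 carry one hydrogen each. S9 carries two oxygens, each drawn with a double bond, and is bonded to C3 and to C1. The reaction as drawn is `N#Cc1cccc([C@@H:3]2[CH:8]=[CH:5][CH2:1][S:9]2(=O)=O)c1>>N#Cc1cccc(/[CH:3]=[CH:8]\[CH:5]=[CH2:1])c1.O=[S:9]=O`.

The step drawn here, read from left to right, is a cheletropic loss of sulfur dioxide from a 3-sulfolene to a diene.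

The reactant `N#Cc1cccc([C@@H:3]2[CH:8]=[CH:5][CH2:1][S:9]2(=O)=O)c1` is a five-membered ring of four carbons and one sulfur. Its one carbon-carbon double bond lies between C8 and C5. C3 stands next to one end of that double bond and C1 next to the other, and sulfur closes the ring between them.

Two bonds break, C3-S9 and C1-S9, and the ring opens. Nothing is bonded in the products that is not already bonded in the reactant. Sulfur leaves with both of its oxygens as `O=S=O`. The four carbons stay in one chain, in the order C3, C8, C5, C1. C3-C8 rises to a double bond. C5-C1 rises to a double bond. C8-C5 drops to a single bond.

The organic product is `N#Cc1cccc(/[CH:3]=[CH:8]\[CH:5]=[CH2:1])c1`, a diene with a methylene end at C1 and the benzene ring at C3. Its C3-C8 double bond is drawn with the benzene ring and C5 on the same side. The benzene ring and its cyano group come through the step unchanged as drawn, and each carbon of the chain keeps its hydrogens.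

The calculation traces a path from the saddle point down to both ends, the ring at one end and the diene with sulfur dioxide at the other. Both breaking bonds run to the same sulfur atom, and their carbon ends differ as drawn: C3 bears the benzene ring, and C1 bears hydrogens alone.

Energies are electronic, at B3LYP-D3(BJ)/def2-SVP in the gas phase, counted from the minimum at the reactant end of the path; how far a bond has come means the share made of its change in Wiberg bond order between the path's two ends. This step's barrier is 19.0 kcal/mol and its reaction energy +1.1 kcal/mol. The saddle point in numbers: C3-S9 2.46 Å (bond order 0.26) and C1-S9 2.25 Å (bond order 0.38). At the saddle point the two breaking bonds have come 57% of their way on the mean; its class, 408 steps computed alike, has a median of 54%, with eight of ten from 50% to 58%: this step lies at the upper edge of that span, within a point of its end. Halved at the median of their reaction energies, +1.1 kcal/mol, these steps show a median of 54% at the saddle points of the half with the lower reaction energies and of 55% in the other half: within a point of each other: in this class the two halves do not part; this step is of the half with the lower reaction energies. Three classes, computed alike and ordered by their median reaction energies, each with that median and, behind it, the median of how far the bonds have come at its saddle points: 273 steps of the kind a 1,3-dipolar cycloaddition of a nitrile imine to an alkene: -56.0 kcal/mol, 23%; 45 steps of the kind a 1,3-dipolar cycloaddition of an azimine to an alkene: -26.9 kcal/mol, 39%; this step's own class, 408 steps: +1.1 kcal/mol, 54%. Within 4 points of the median of this step's class: there lie eight of ten or more of its steps, and so much a next step of the class has to allow for. B3LYP-D3(BJ)/def2-SVP puts this step's barrier too low: on the same geometries ωB97M-V/def2-TZVP gives 34.2 kcal/mol. For steps of this kind ωB97M-V/def2-TZVP puts the reaction energy about 13 kcal/mol higher than B3LYP-D3(BJ)/def2-SVP does, which would make it about +14 kcal/mol for this step. At ωB97M-V/def2-TZVP the median reaction energy for this step's class would be about +14 kcal/mol in place of +1.1 kcal/mol.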